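What could the forecaster see, and what was hidden? It saw the drawn structures, the list of bonds that change, and the level and medium asked for. It saw no number of the calculation.

What do the structures show? The reactant `C[CH:3]1[NH:7][CH2:4][CH2:6]C[CH2:8]1` is a saturated six-membered ring with one nitrogen, N7, which is bonded to C3 and C4. C3 bears a methyl group. The products are `C[CH-:3][NH+:7]=[CH2:4]` and `C1[CH2:6][CH2:8]1`. Between the two pictures C3-C8 breaks and C4-C6 breaks. C8-C6 forms, and it closes a three-membered ring with the one carbon that stands between C6 and C8. The atoms C3, N7 and C4 stay bonded to one another, drawn with a positive formal charge on N7 and a negative one on C3. The reacting atoms C3, N7, C4, C6 and C8 form a ring of five.

How high did the forecaster think the barrier would be? The forecaster judged both products to be costly beside the reactant. It reasoned that the small ring has its price and that the charge-separated fragment has no group to hold its negative charge. The forecaster thought that the methyl group on C3 would help only slightly. It reasoned that nothing in the molecule weakens the two breaking bonds. The barrier was expected to be that of an unactivated fragmentation of a saturated ring.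

Where did it place the transition state? The forecaster reasoned that a step so costly in energy should have a late, product-like saddle point. Both breaking bonds were expected to be stretched beyond a normal single bond. The forecaster thought that C3-C8 would be the longer of the two, since it held that the methyl-bearing C3 supports charge best.

What does the saddle point look like? The calculation gives 2.06 Å for C8-C6 and 2.59 Å for C3-C8 and 2.34 Å for C4-C6 at the transition state. On the two breaking bonds side by side: C3-C8 at the transition state, 2.59 Å, is longer than C4-C6, 2.34 Å.

How are bond orders counted? In what comes next, bond orders are Wiberg bond orders in the IAO basis and charges are IAO charges, at B3LYP-D3(BJ)/def2-SVP on the data set's geometries. The calculation gives a C3-C8 bond order of 0.32 at the transition state and a C4-C6 bond order of 0.38. The forming bond shows a C8-C6 bond order of 0.55. The two bonds to nitrogen show a C3-N7 bond order of 1.28 and a C4-N7 bond order of 1.29.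

How far has each bond come? In shares of the change, C3-C8 stands at 67% of its change in bond order, and C4-C6 stands at 62% of its change in bond order. For the new bond, C8-C6 stands at 55% of its change in bond order. For the three as a group, on average the three forming and breaking bonds stand at 62% of their change in bond order. The calculation also gives a synchronicity of 0.95 at the transition state.

What do the energies say? A word on convention comes before them: energies are given in electronic energy at B3LYP-D3/TZVP in the gas phase, unless something else is named, and a barrier is counted from the reactant as the data set optimised it on its own. The energies are the RGD1 data set's own, at B3LYP-D3/TZVP; the set assigned the saddle point to this reaction with a trained classifier and reports no path followed from it at a DFT level; bond orders and charges are ours, at B3LYP-D3(BJ)/def2-SVP on the data set's geometries. The calculation gives a barrier of 125.8 kcal/mol in electronic energy at B3LYP-D3/TZVP in the gas phase (above the reactant as the data set optimised it on its own). For the two sides it gives a reaction energy of 71.4 kcal/mol in electronic energy at B3LYP-D3/TZVP in the gas phase (between the molecules of the two sides, each as the data set optimised it on its own). The back reaction has a reverse barrier of 54.4 kcal/mol in electronic energy at B3LYP-D3/TZVP in the gas phase (above the separate products, each as the data set optimised it on its own).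

What became of each guess? On the barrier: the blind forecast of 85.0 kcal/mol for the barrier in electronic energy at B3LYP-D3/TZVP in the gas phase (above the reactant as the data set optimised it on its own) came out 40.8 kcal/mol too low. On the place of the saddle point: the blind forecast that the transition state would be late holds: this is a late transition state. On the bond at the methyl-bearing carbon: the blind forecast of 2.28 Å for C3-C8 at the transition state came out 0.31 Å too short. On the other breaking bond: the forecast of 2.20 Å for C4-C6 came out 0.14 Å too short, which counts as a hit.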